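Which bonds change in the step `Fc1ccccc1[C:6]1=[C:2](C(F)(F)F)[CH2:3][N:7]=[N:1][CH2:8]1>>Fc1ccccc1[C:6]([C:2](C(F)(F)F)=[CH2:3])=[CH2:8].[N:7]#[N:1]`, and what reaction energy does it have?

The reactant `Fc1ccccc1[C:6]1=[C:2](C(F)(F)F)[CH2:3][N:7]=[N:1][CH2:8]1` has a trifluoromethyl group on C2 and a fluorophenyl group on C6, with the fluorine ortho to the bond that joins this aryl ring to C6. The product side holds two molecules: the diene `C=C(C(=C)C(F)(F)F)c1ccccc1F` and dinitrogen `N#N`.

The step drawn here, read from left to right, is a retro-Diels-Alder loss of dinitrogen from a 3,6-dihydropyridazine to a diene.

The ring of the reactant has six atoms, in the sequence C2, C3, N7, N1, C8, C6, with a double bond between C2 and C6 and a double bond between N1 and N7. C3 and C8 are methylene carbons. Two bonds break: C3-N7 and C8-N1, both carbon-nitrogen single bonds of the ring. No bond forms between atoms that are unconnected in the reactant, and the product side has no ring apart from the aryl ring. N1-N7 rises to a triple bond, and these two nitrogen atoms make up the dinitrogen molecule. C3-C2 rises to a double bond, and C6-C8 rises to a double bond. C2-C6 drops to a single bond. In the diene, C2 and C6 are the two inner carbons and C3 and C8 are the methylene ends. The bond C3-N7 lies next to the carbon with the trifluoromethyl group, and C8-N1 lies next to the carbon with the fluorophenyl group.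

Everything here is at B3LYP-D3(BJ)/def2-SVP in the gas phase, the geometries and harmonic frequencies too; a reaction energy here is the product side's energy less the reactant side's, taken between the separate, relaxed molecules of the two sides; throughout this class one molecule becomes two; free energies are for ideal gases at 298.15 K, each species at 1 atm.

A correction of -15.0 kcal/mol leads from this step's reaction energy of -28.5 kcal/mol in electronic energy to -43.5 kcal/mol in free energy.

By itself the entropy term is -12.5 kcal/mol: each of the two products has translation and rotation of its own, where the one reactant had a single share; beside the entropy term stands -2.5 kcal/mol of zero-point energy and thermal enthalpy.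

Leaving the class aside and counting all 8,144 computed steps in which one molecule becomes two, none larger than 24 non-hydrogen atoms, the corrections centre on a median of -15.1 kcal/mol, with four in five between -17.1 kcal/mol and -13.3 kcal/mol; where no class is known, take 15.1 kcal/mol off the electronic reaction energy and keep a margin of 2.0 kcal/mol. That margin comes from the steps counted, most of which lose a small molecule, and does not hold for every class: many steps that split a molecule take off about 18 kcal/mol.

In this one class 345 steps are counted: median correction -14.8 kcal/mol, four fifths of them between -15.4 kcal/mol and -14.1 kcal/mol; this step's own correction lies inside that range.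

The finer rule puts the reaction energy in free energy of a further step of the class at its electronic reaction energy less 14.8 kcal/mol, margin 0.7 kcal/mol, that range's farthest reach from its median; neither margin says how accurate a reaction energy is at this level: each measures the spread of the correction.

For this step the coarser estimate is -43.6 kcal/mol, the computed value -43.5 kcal/mol: 0.1 kcal/mol away, inside the coarser rule's margin of 2.0 kcal/mol.

The class's rule, worked likewise: -28.5 kcal/mol less 14.8 kcal/mol gives -43.3 kcal/mol, 0.2 kcal/mol from the computed -43.5 kcal/mol, inside the class's margin of 0.7 kcal/mol; on this step the rule by the count of molecules is the closer of the two. B3LYP-D3(BJ)/def2-SVP puts this step's electronic reaction energy too high: on the same geometries ωB97M-V/def2-TZVP gives -35.2 kcal/mol.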